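Note to self, bonds to account for in `CC[N:9]=[N+:5]=[N-:7].O=S(=O)(c1ccc(Cl)cc1)[C:2]#[N:8]>>CC[n:9]1[n:5][n:7][n:8][c:2]1S(=O)(=O)c1ccc(Cl)cc1`: N9-C2 forms and N7-N8 forms, and no bond breaks as drawn. N9 is the azide nitrogen carrying the ethyl group, N5 is the middle nitrogen and N7 the terminal one. C2 is the cyano carbon attached to the sulfonyl sulfur, and N8 is the cyano nitrogen. The drawn product has a five-membered ring of N9, N5, N7, N8 and C2, with the ethyl group on N9 and the sulfonyl group on C2. The triple bond C2-N8 and the azide bond N5-N7 both end up as ring bonds.

The step drawn here, read from left to right, is a 1,3-dipolar cycloaddition of an organic azide to a cyano group.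

The saddle point and the minima on both sides were optimised at B3LYP-D3(BJ)/def2-SVP, and every other level here is a single point on those structures. Open questions: how high is the barrier at the geometry's own level, what does each other level give for it, and what reaction energy comes with each?

What follows is electronic energy at B3LYP-D3(BJ)/def2-SVP in the gas phase, with each barrier counted from the separated molecules, wherever nothing else is named. For the step itself, the calculation has a 5.7 kcal/mol barrier at B3LYP-D3(BJ)/def2-SVP in the gas phase, in electronic energy, above the separated molecules. The whole step comes to a reaction energy of -44.4 kcal/mol at B3LYP-D3(BJ)/def2-SVP in the gas phase, in electronic energy, between the separate, relaxed molecules of the two sides.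

Three of the other levels differ from one another in basis set alone; they go in a row. The first of them brings a 9.6 kcal/mol barrier at ωB97X-D/def2-SVP//B3LYP-D3(BJ)/def2-SVP in the gas phase, in electronic energy, above the separated molecules. Its counterpart for the whole step is a reaction energy of -50.0 kcal/mol at ωB97X-D/def2-SVP//B3LYP-D3(BJ)/def2-SVP in the gas phase, in electronic energy, between the separate, relaxed molecules of the two sides. For the shift, from B3LYP-D3(BJ)/def2-SVP to ωB97X-D/def2-SVP//B3LYP-D3(BJ)/def2-SVP the barrier, counted from the separated molecules, rises by 3.9 kcal/mol; both barriers are in electronic energy in the gas phase.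

With the second basis set, the single points give a 12.2 kcal/mol barrier at ωB97X-D/6-311+G(d,p)//B3LYP-D3(BJ)/def2-SVP in the gas phase, in electronic energy, above the separated molecules. The whole step now comes to a reaction energy of -45.0 kcal/mol at ωB97X-D/6-311+G(d,p)//B3LYP-D3(BJ)/def2-SVP in the gas phase, in electronic energy, between the separate, relaxed molecules of the two sides. Again the shift: from B3LYP-D3(BJ)/def2-SVP to ωB97X-D/6-311+G(d,p)//B3LYP-D3(BJ)/def2-SVP the barrier, counted from the separated molecules, rises by 6.5 kcal/mol; both barriers are in electronic energy in the gas phase.

The third basis set brings a 17.0 kcal/mol barrier at ωB97X-D/def2-TZVP//B3LYP-D3(BJ)/def2-SVP in the gas phase, in electronic energy, above the separated molecules. Beside it stands a reaction energy of -41.3 kcal/mol at ωB97X-D/def2-TZVP//B3LYP-D3(BJ)/def2-SVP in the gas phase, in electronic energy, between the separate, relaxed molecules of the two sides. For this one, from B3LYP-D3(BJ)/def2-SVP to ωB97X-D/def2-TZVP//B3LYP-D3(BJ)/def2-SVP the barrier, counted from the separated molecules, rises by 11.3 kcal/mol; both barriers are in electronic energy in the gas phase.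

The remaining level pairs a different functional with that same third basis set. Its single points give a 14.3 kcal/mol barrier at ωB97M-V/def2-TZVP//B3LYP-D3(BJ)/def2-SVP in the gas phase, in electronic energy, above the separated molecules. The whole step there comes to a reaction energy of -43.0 kcal/mol at ωB97M-V/def2-TZVP//B3LYP-D3(BJ)/def2-SVP in the gas phase, in electronic energy, between the separate, relaxed molecules of the two sides. Last shift to note: from B3LYP-D3(BJ)/def2-SVP to ωB97M-V/def2-TZVP//B3LYP-D3(BJ)/def2-SVP the barrier, counted from the separated molecules, rises by 8.6 kcal/mol; both barriers are in electronic energy in the gas phase.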